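In `C[C:9]#[N+:8][N-:4][C:7](c1ccc(Cl)cc1)=[C:2](C)[CH3:10]>>C/[CH:9]=[N:8]/[N:4]=[C:7](/c1ccc(Cl)cc1)[C:2](C)=[CH2:10]`, the nitrile carbon C9 carries a methyl group and is bonded to N8, which is bonded to N4. N4 is bonded to C7, which bears a para-chlorophenyl ring and a double bond to C2. C2 carries two methyl groups, and one of them is C10, whose hydrogen H10 is the atom that moves. As drawn, H10-C10 breaks and H10-C9 forms. C10-C2 rises to a double bond, C2-C7 drops to a single bond, C7-N4 rises to a double bond and N8-C9 drops from a triple to a double bond. As drawn, from left to right, this step is a [1,6] shift of hydrogen from a methyl group, cis to the dipole on the far carbon of the vinyl group, to the nitrile carbon of an N-vinyl nitrile imine, giving an azine. This shift is one of two rival steps of this nitrile imine, and this calculation does not show it to beat the other, ring closure to a 4H-pyrazole.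

How high is the saddle point of this shift, and how many numbers can one saddle point carry? Unless something else is named, an energy here is an electronic energy at ωB97M-V/def2-TZVP on geometries from B3LYP-D3(BJ)/def2-SVP in the gas phase and a barrier is counted from the reactant at its lowest located minimum. For the passage of H10 from C10 to C9, the calculation arrives at a barrier of 24.8 kcal/mol at ωB97M-V/def2-TZVP//B3LYP-D3(BJ)/def2-SVP in the gas phase, in electronic energy, above the reactant at its lowest located minimum. What becomes of this number when the bare electronic energy gives way to the other kinds, one at a time?

Zero-point energy is the vibrational energy that a molecule retains even in its lowest vibrational state. With that term included, the same saddle point carries a barrier of 22.4 kcal/mol at ωB97M-V/def2-TZVP//B3LYP-D3(BJ)/def2-SVP in the gas phase, in electronic energy with zero-point energy, above the reactant at its lowest located minimum. Enthalpy is the next kind, and it brings a barrier of 21.4 kcal/mol at ωB97M-V/def2-TZVP//B3LYP-D3(BJ)/def2-SVP in the gas phase, in enthalpy, above the reactant at its lowest located minimum. Free energy comes next, with a barrier of 24.5 kcal/mol at ωB97M-V/def2-TZVP//B3LYP-D3(BJ)/def2-SVP in the gas phase, in free energy (harmonic, 1 atm), above the reactant at its lowest located minimum. The treatment of the low modes then gives a barrier of 23.8 kcal/mol at ωB97M-V/def2-TZVP//B3LYP-D3(BJ)/def2-SVP in the gas phase, in free energy (low modes after Grimme, 1 atm), above the reactant at its lowest located minimum. The standard state is the remaining choice, and for the harmonic treatment it gives a barrier of 24.5 kcal/mol at ωB97M-V/def2-TZVP//B3LYP-D3(BJ)/def2-SVP in the gas phase, in free energy (harmonic, 1 M), above the reactant at its lowest located minimum. With the low modes treated as before, the same choice gives a barrier of 23.8 kcal/mol at ωB97M-V/def2-TZVP//B3LYP-D3(BJ)/def2-SVP in the gas phase, in free energy (low modes after Grimme, 1 M), above the reactant at its lowest located minimum.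

What happens when the geometries stay as they are and the level of theory changes? Side by side, the barrier in electronic energy above the reactant at its lowest located minimum in the gas phase, always with the saddle point and the minima on both sides as optimised at B3LYP-D3(BJ)/def2-SVP, comes to 22.4 kcal/mol at B3LYP-D3(BJ)/def2-SVP, 23.4 kcal/mol at B3LYP-D3(BJ)/def2-TZVP, 25.9 kcal/mol at M06-2X/def2-TZVP, 21.5 kcal/mol at PBE0-D3(BJ)/def2-SVP and 24.8 kcal/mol at ωB97M-V/def2-TZVP. The first comparison is with the larger basis set, where from B3LYP-D3(BJ)/def2-SVP to B3LYP-D3(BJ)/def2-TZVP//B3LYP-D3(BJ)/def2-SVP the barrier, counted from the reactant at its lowest located minimum, moves by 1.0 kcal/mol: the two values count as about the same; both barriers are in electronic energy in the gas phase. A second functional comes in next: from B3LYP-D3(BJ)/def2-SVP to PBE0-D3(BJ)/def2-SVP//B3LYP-D3(BJ)/def2-SVP the barrier, counted from the reactant at its lowest located minimum, moves by 0.9 kcal/mol: the two values count as about the same; both barriers are in electronic energy in the gas phase. The remaining comparison runs as follows: from B3LYP-D3(BJ)/def2-SVP to M06-2X/def2-TZVP//B3LYP-D3(BJ)/def2-SVP the barrier, counted from the reactant at its lowest located minimum, rises by 3.5 kcal/mol; both barriers are in electronic energy in the gas phase.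

Where does the step lead? The path shows a -25.5 kcal/mol reaction energy at B3LYP-D3(BJ)/def2-SVP in the gas phase, in electronic energy, between the minima at the two ends of the path. The step has a -30.6 kcal/mol reaction energy at ωB97M-V/def2-TZVP//B3LYP-D3(BJ)/def2-SVP in the gas phase, in electronic energy, between the minima at the two ends of the path.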